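The trifluoromethyl member: `C[C@@H:7]1[CH:1]=[C:5](C(F)(F)F)[CH2:2][C:9]1=[O:8]>>C/[CH:7]=[CH:1]\[C:5](C(F)(F)F)=[CH2:2].[C-:9]#[O+:8]`

The methyl member: `C[C:5]1=[CH:1][C@H:7](C)[C:9](=[O:8])[CH2:2]1>>C[C:5](/[CH:1]=[CH:7]\C)=[CH2:2].[C-:9]#[O+:8]`

The two reactions drawn here belong to one class: read from left to right, each is a cheletropic loss of carbon monoxide from a cyclic ketone to a diene.

One change separates the two members: the group on C5 is trifluoromethyl in the trifluoromethyl member and methyl in the methyl member. They are drawn with opposite hands at C7, but the hand is arbitrary, as the two enantiomers of each ketone react alike. Everything else is shared, so the rest goes for both. The reactant is a five-membered cyclic ketone: C9 is the carbonyl carbon, with O8 on it, and the ring runs C9, C2, C5, C1, C7 and back to C9. C2 is a methylene, C1 and C5 carry the ring double bond, and C7 is a stereocentre bearing a methyl group and a hydrogen. Two bonds break, C7-C9 and C2-C9, and none forms. C9 and O8 come off as carbon monoxide. Along the stretch C7, C1, C5, C2, the bond C7-C1 rises to a double bond, C5-C2 rises to a double bond and C1-C5 drops to a single bond; in the departing carbon monoxide, C9-O8 rises to a triple bond. C5, the atom with the changed group, belongs to neither breaking bond. It stands next to C2, which loses its bond to C9, and two bonds away from C9 itself. The products are carbon monoxide and an open-chain diene with a methylene end at C2, the group still on C5, and the methyl on C7 drawn cis to C5 across C7-C1.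

The zero of both barriers is the reactant at its lowest located minimum; all barriers here are electronic energies from one level, B3LYP-D3(BJ)/def2-SVP; the energies in both media rest on the geometries optimised in the gas phase; gaps of 1.0 kcal/mol or less are left uncalled.

In the gas phase the barrier is 56.6 kcal/mol for the trifluoromethyl member and 57.5 kcal/mol for the methyl member: the two lie 0.9 kcal/mol apart, too close to call.

For the trifluoromethyl member the barrier in a conductor-like polarizable continuum model of acetonitrile is 58.4 kcal/mol, for the methyl member it is 59.6 kcal/mol; the gap is 1.2 kcal/mol, and the lower barrier is the trifluoromethyl member's.

Going from the gas phase to the conductor-like model of acetonitrile, the barrier of the trifluoromethyl member moves by +1.8 kcal/mol, that of the methyl member by +2.1 kcal/mol; the gap, the methyl member's barrier less the trifluoromethyl member's, goes from +0.9 kcal/mol to +1.2 kcal/mol: a move of 0.3 kcal/mol.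

Over 320 counted pairs, made of 264 reactions of this class, a single barrier moves by a median of 2.0 kcal/mol, the gap of a pair by a median of 0.3 kcal/mol, signs left aside; eight of ten gaps stay within 0.6 kcal/mol; of the 131 pairs whose gap is called in the gas phase, the order in the conductor-like model of acetonitrile is the same in 116, the reverse in none and too close to call in 15; the count takes in this pair too.

When a further pair of the class is taken up, the gap in the gas phase stands for the gap in the conductor-like model of acetonitrile, give or take 0.6 kcal/mol in eight cases of ten; a barrier by itself moves by 2.0 kcal/mol in the median, at least twice as far as a gap (0.3 kcal/mol); these numbers are on the change of medium alone, not on how true the continuum model is.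

With 0.3 kcal/mol, the move of this pair's gap lies within the allowance of 0.6 kcal/mol; and an order that cannot be called in the gas phase is called in the conductor-like model of acetonitrile: the lower barrier is the trifluoromethyl member's.

How often such an estimate holds was counted on some computed cases of the class; for further cases it may hold less often.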